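Student: If a paper quotes a barrier for this ring contraction, how far does that number depend on the level that was chosen?

Tutor: Let us begin with the molecule itself, `C=[C:4]1[CH:7]=[C:2](O)O[CH2:1]1`. It is a five-membered ring that holds one oxygen atom. C1 is a methylene group, bonded to the ring oxygen on one side and to C4 on the other. C4 carries a methylene group outside the ring, joined by a double bond. C7 bears one hydrogen and links C4 to C2. C2 carries a hydroxyl group and is also bonded to the ring oxygen.

Now look at the product, `C=[C:4]=[CH:7][C@@:2]1(O)O[CH2:1]1`. C1 has left C4 and is attached to C2, so C1-C4 breaks and C1-C2 forms. C1, C2 and the oxygen then make up a three-membered ring, with the hydroxyl group still on C2. C2-C7 drops to a single bond, and C4-C7 rises to a double bond. C4 thus has two double bonds, one to the outer methylene group and one to C7. At the saddle point the reacting atoms C1, C2, C7 and C4 form a ring of four atoms.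

How high is the barrier for moving C1 across in this way, and how much energy separates the two minima? A convention comes before any number: what follows is electronic energy at B3LYP-D3(BJ)/def2-SVP in the gas phase wherever nothing else is named, with each barrier counted from the minimum at the reactant end of the path. For the climb the optimised structures yield a 90.4 kcal/mol barrier in electronic energy above the minimum at the reactant end of the path at B3LYP-D3(BJ)/def2-SVP in the gas phase. Between reactant and product the calculation finds a reaction energy in electronic energy between the minima at the two ends of the path at B3LYP-D3(BJ)/def2-SVP in the gas phase that comes to 45.5 kcal/mol.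

What do the other levels say when the structures are kept as they were optimised? We take them one after another by their names. The next one gives an 89.8 kcal/mol barrier in electronic energy above the minimum at the reactant end of the path at B3LYP/def2-SVP//B3LYP-D3(BJ)/def2-SVP in the gas phase. As for the shift, in electronic energy in the gas phase, the change from B3LYP-D3(BJ)/def2-SVP to B3LYP/def2-SVP//B3LYP-D3(BJ)/def2-SVP moves the barrier, counted from the minimum at the reactant end of the path, by 0.6 kcal/mol, which counts as about the same.

Two levels are left to go through. One of them yields a 92.1 kcal/mol barrier in electronic energy above the minimum at the reactant end of the path at M06-2X/def2-TZVP//B3LYP-D3(BJ)/def2-SVP in the gas phase, along with a reaction energy in electronic energy between the minima at the two ends of the path at M06-2X/def2-TZVP//B3LYP-D3(BJ)/def2-SVP in the gas phase that comes to 40.4 kcal/mol. Set against the starting value, in electronic energy in the gas phase, the change from B3LYP-D3(BJ)/def2-SVP to M06-2X/def2-TZVP//B3LYP-D3(BJ)/def2-SVP raises the barrier, counted from the minimum at the reactant end of the path, by 1.7 kcal/mol.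

The remaining level returns a 92.2 kcal/mol barrier in electronic energy above the minimum at the reactant end of the path at ωB97M-V/def2-TZVP//B3LYP-D3(BJ)/def2-SVP in the gas phase. Its shift is stated the same way: in electronic energy in the gas phase, the change from B3LYP-D3(BJ)/def2-SVP to ωB97M-V/def2-TZVP//B3LYP-D3(BJ)/def2-SVP raises the barrier, counted from the minimum at the reactant end of the path, by 1.8 kcal/mol.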